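Which bonds change in the step `C[Si](C)(C)[C:6]#[N+:1][O-:3].COC(=O)[C:2]#[C:5]C(F)(F)F>>COC(=O)[c:2]1[o:3][n:1][c:6]([Si](C)(C)C)[c:5]1C(F)(F)F`, and how far does its barrier depend on the calculation behind it?

In the first molecule, C6 carries a trimethylsilyl group through a carbon-silicon bond and is triply bonded to N1. N1 bears a formal positive charge and is joined to O3, which bears a formal negative charge. In the second molecule, C2 and C5 are the two carbons of a triple bond. C2 carries the methyl ester group through its carbonyl carbon, and C5 carries the trifluoromethyl group. Neither of these two carbons bears a hydrogen.

The step drawn here, read from left to right, is a 1,3-dipolar cycloaddition of a nitrile oxide to an alkyne.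

The chain of C6, N1 and O3 has C6 and O3 as its two ends, and the triple bond of the second molecule offers C5 and C2. Two bonds form, one at each end of the chain: C6-C5 links the two carbons, and O3-C2 links the oxygen to the carbon of the triple bond that holds the ester group. C6-N1 and C5-C2, triple bonds as drawn on the left, are ring bonds as drawn on the right.

The product holds a new five-membered ring of C2, O3, N1, C6 and C5, with no formal charge left on N1 or O3. In that ring C2 bears the ester group, C5 the trifluoromethyl group and C6 the trimethylsilyl group.

Counted from the separated molecules: electronic energies, gas phase, geometries from B3LYP-D3(BJ)/def2-SVP throughout. From B3LYP-D3(BJ)/def2-SVP to B3LYP-D3(BJ)/def2-TZVP this step's barrier goes from 7.8 kcal/mol to 12.6 kcal/mol: by +4.8 kcal/mol. In its class, 107 steps computed alike, the same change comes to +2.8 kcal/mol in the median and to between +2.2 kcal/mol and +3.7 kcal/mol in eight of ten: this step lies over the upper end of that span. In eight of ten or more of these steps the class's median, added to the barrier at B3LYP-D3(BJ)/def2-SVP, gave the barrier at B3LYP-D3(BJ)/def2-TZVP to within 0.9 kcal/mol: on a next step of the class computed alike allow for that much. This step's own sum, 10.6 kcal/mol, misses its barrier at B3LYP-D3(BJ)/def2-TZVP by 2.0 kcal/mol: more than the allowance.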